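`CC(C)c1c[cH:2][cH:7][cH:1][c:10]1[O:5][CH2:8][CH:9]=[CH2:4]`

An isopropyl group sits on the ring carbon next to C10, and C10 itself carries O5. On the other side of C10 stands C1, a ring carbon that bears only hydrogen. O5 holds an allyl chain through C8, and that chain ends in the terminal methylene carbon C4, joined to C9 by a double bond. The step as drawn is `CC(C)c1c[cH:2][cH:7][cH:1][c:10]1[O:5][CH2:8][CH:9]=[CH2:4]>>CC(C)C1=C[CH:2]=[CH:7][C@@H:1]([CH2:4][CH:9]=[CH2:8])[C:10]1=[O:5]`. As drawn, from left to right, this step is a Claisen-type [3,3]-sigmatropic rearrangement of an allyl vinyl or allyl aryl ether, sulfide or amine.

Comparing the two sides of the drawing, C1-C4 forms and O5-C8 breaks. C10-O5 rises to a double bond and C8-C9 rises to a double bond, while C9-C4 drops to a single bond and C1-C10 drops to a single bond. Outside the reacting chain, C1-C7 drops to a single bond and C7-C2 rises to a double bond. In the product, C1 is a ring carbon carrying hydrogen and the allyl chain, attached through C4. At the saddle point, C1, C10, O5, C8, C9 and C4 form a six-membered ring with a chair shape.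

How high does that saddle point lie above the reactant, and how far does the figure differ from one level to another? The saddle point and the minima on both sides were optimised at B3LYP-D3(BJ)/def2-SVP, and every other level here is a single point on those structures. The setting, unless another is named: electronic energy, B3LYP-D3(BJ)/def2-SVP, the gas phase, with a barrier measured from the reactant at its lowest located minimum. For the optimised structures, the calculation gives a 33.0 kcal/mol barrier above the reactant at its lowest located minimum, in electronic energy at B3LYP-D3(BJ)/def2-SVP in the gas phase. The first single point returns a 31.1 kcal/mol barrier above the reactant at its lowest located minimum, in electronic energy at B3LYP-D3(BJ)/6-31G(d)//B3LYP-D3(BJ)/def2-SVP in the gas phase. Next comes a 40.2 kcal/mol barrier above the reactant at its lowest located minimum, in electronic energy at M06-2X/6-31G(d)//B3LYP-D3(BJ)/def2-SVP in the gas phase. The third single point yields a 38.8 kcal/mol barrier above the reactant at its lowest located minimum, in electronic energy at ωB97M-V/def2-TZVP//B3LYP-D3(BJ)/def2-SVP in the gas phase. The fourth has a 37.4 kcal/mol barrier above the reactant at its lowest located minimum, in electronic energy at ωB97X-D/6-311+G(d,p)//B3LYP-D3(BJ)/def2-SVP in the gas phase.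

What separates the two ends of the step? The optimised minima have a reaction energy that comes to 9.1 kcal/mol between the reactant and the product, each at its lowest located minimum, in electronic energy at B3LYP-D3(BJ)/def2-SVP in the gas phase. The single points, taken in the same order, begin with a reaction energy that comes to 8.2 kcal/mol between the reactant and the product, each at its lowest located minimum, in electronic energy at B3LYP-D3(BJ)/6-31G(d)//B3LYP-D3(BJ)/def2-SVP in the gas phase. Next comes a reaction energy that comes to 10.3 kcal/mol between the reactant and the product, each at its lowest located minimum, in electronic energy at M06-2X/6-31G(d)//B3LYP-D3(BJ)/def2-SVP in the gas phase. The third entry is a reaction energy that comes to 7.5 kcal/mol between the reactant and the product, each at its lowest located minimum, in electronic energy at ωB97M-V/def2-TZVP//B3LYP-D3(BJ)/def2-SVP in the gas phase. The fourth is a reaction energy that comes to 5.7 kcal/mol between the reactant and the product, each at its lowest located minimum, in electronic energy at ωB97X-D/6-311+G(d,p)//B3LYP-D3(BJ)/def2-SVP in the gas phase.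

How large is each shift of the barrier, and in which direction? Set against B3LYP-D3(BJ)/def2-SVP, B3LYP-D3(BJ)/6-31G(d)//B3LYP-D3(BJ)/def2-SVP lowers the barrier, counted from the reactant at its lowest located minimum, by 1.9 kcal/mol; both barriers are in electronic energy in the gas phase. Set against B3LYP-D3(BJ)/def2-SVP, M06-2X/6-31G(d)//B3LYP-D3(BJ)/def2-SVP raises the barrier, counted from the reactant at its lowest located minimum, by 7.2 kcal/mol; both barriers are in electronic energy in the gas phase. Set against B3LYP-D3(BJ)/def2-SVP, ωB97M-V/def2-TZVP//B3LYP-D3(BJ)/def2-SVP raises the barrier, counted from the reactant at its lowest located minimum, by 5.8 kcal/mol; both barriers are in electronic energy in the gas phase. Set against B3LYP-D3(BJ)/def2-SVP, ωB97X-D/6-311+G(d,p)//B3LYP-D3(BJ)/def2-SVP raises the barrier, counted from the reactant at its lowest located minimum, by 4.4 kcal/mol; both barriers are in electronic energy in the gas phase.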